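Faced with `C[SiH:5](C)[C@H:2]1[CH:3]=[CH:1][CH:6]=[C:4]1c1ccc(F)cc1>>C[SiH:5](C)[C@@:4]1(c2ccc(F)cc2)[CH:2]=[CH:3][CH:1]=[CH:6]1`, the forecaster thought of a silicon group walking from one ring carbon to its neighbour. As drawn, from left to right, this step is a [1,5]-sigmatropic shift of a silyl group around a cyclopentadiene ring.

What does the drawing settle by itself? The ring has five atoms. Its members run C2, C3, C1, C6 and C4, with C2 and C4 directly bonded. On the left, C2 is the saturated corner and carries the dimethylsilyl group, while C4 carries the fluorophenyl group and a double bond to C6. Si5-C2 breaks and Si5-C4 forms. C2-C3 and C6-C1 each rise to a double bond, and C4-C6 and C1-C3 each drop to a single bond. On the right, C4 is the saturated corner and bears both groups. The drawing leaves three things open: how high the pass is, how long the two silicon-carbon bonds are at the top, and where along the path the top lies.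

The forecaster reasoned that long and polarisable silicon bonds would allow a three-centre arrangement bridging C2 and C4. Both carbons should keep partial double-bond character to their diene neighbours in that arrangement. The forecaster argued that the aryl group on C4 would lose its conjugation on the way to the product. A tertiary terminus bearing that aryl group should also make the approach of silicon costlier and stretch the forming bond. The forecaster thought that the aryl-bearing carbon could stabilise partial charge in the bridged structure, which would keep that cost in check. The forecaster concluded with a figure for the barrier. It also concluded that the two silicon-carbon bonds would be nearly equal in a bridged transition state, with the one to C4 the longer, and that the transition state would be central.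

How high is the pass? Before any figure, the terms must be fixed: barriers are counted from the minimum at the reactant end of the path; unless something else is named they are given in electronic energy, in the gas phase, at ωB97M-V/def2-TZVP//B3LYP-D3(BJ)/def2-SVP. The barrier in electronic energy above the minimum at the reactant end of the path in the gas phase, always with the saddle point and the minima on both sides as optimised at B3LYP-D3(BJ)/def2-SVP, comes to 16.4 kcal/mol at B3LYP-D3(BJ)/def2-SVP, 16.9 kcal/mol at B3LYP-D3(BJ)/6-31G(d), 16.4 kcal/mol at B3LYP-D3(BJ)/def2-TZVP, 13.6 kcal/mol at M06-2X/def2-TZVP and 14.3 kcal/mol at ωB97M-V/def2-TZVP. The blind forecast of 17.0 kcal/mol for the barrier in electronic energy above the minimum at the reactant end of the path at ωB97M-V/def2-TZVP//B3LYP-D3(BJ)/def2-SVP in the gas phase lies 2.7 kcal/mol over the calculated value.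

How do the two ends of the path compare? The calculation gives a reaction energy of 4.7 kcal/mol in electronic energy between the minima at the two ends of the path at ωB97M-V/def2-TZVP//B3LYP-D3(BJ)/def2-SVP in the gas phase.

Is the top one saddle point between those two ends? The optimised structure has a single imaginary frequency of 259i cm-1, and the path has a single stage.

What does silicon's position look like there? Take the old bond: the reactant end has Si5-C2 measuring 1.94 Å at the reactant end of the path, and the saddle point has Si5-C2 measuring 2.21 Å at the transition state. The forecast of 2.33 Å for Si5-C2 is 0.12 Å longer than the calculated value and counts as a hit. For the new bond, the product end has Si5-C4 measuring 1.97 Å at the product end of the path, and the saddle point has Si5-C4 measuring 2.22 Å at the transition state. The forecast of 2.42 Å for Si5-C4 is 0.20 Å longer than the calculated value. Set side by side, Si5-C4 at the transition state, 2.22 Å, and Si5-C2, 2.21 Å, are about the same.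

Lengths alone leave the electrons unaccounted for, so the next question is how far each bond has come. The charges are IAO charges and the bond orders are of Wiberg's kind, in the IAO basis, at B3LYP-D3(BJ)/def2-SVP. Around silicon, the saddle point carries a bond order of 0.36 for Si5-C4 at the transition state and a bond order of 0.38 for Si5-C2. On the side of the new double bonds, the ring has a bond order of 1.36 for C2-C3 and a bond order of 1.46 for C6-C1. On the side of the new single bonds, it has a bond order of 1.29 for C4-C6 and a bond order of 1.43 for C1-C3. Si5-C4 has made 50% of its change in bond order, and Si5-C2 has made 53% of its change in bond order. The two forming and breaking bonds have made 52% of their change in bond order on average. The two silicon-carbon bonds also come with a synchronicity of 0.97 at the transition state. The blind forecast that the transition state would be central holds: the transition state is central.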